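`COc1ccc([C:7]2=[C:6](Cl)[C:2](=O)[C:1](=[O:5])[N:4]2C)cc1>>COc1ccc(/[C:7]([C:6](Cl)=[C:2]=O)=[N:4]\C)cc1.[C-:1]#[O+:5]`

`C[N:4]1[C:1](=[O:5])[C:2](=O)[C:6](Cl)=[C:7]1c1c(F)c(F)c(F)c(F)c1F>>C/[N:4]=[C:7](\c1c(F)c(F)c(F)c(F)c1F)[C:6](Cl)=[C:2]=O.[C-:1]#[O+:5]`

Taken from left to right as drawn, the one reaction is a loss of carbon monoxide from a pyrrole-2,3-dione to an imidoylketene and so is the other.

Both reactions start from a five-membered ring of one nitrogen and four carbon atoms, and in both a single molecule on the left-hand side faces two separate molecules on the right-hand side. On the left of the 4-methoxyphenyl member and of the pentafluorophenyl member alike, N4 carries a methyl group and is bonded to C1 and C7, C1 bears the carbonyl oxygen O5, C2 bears another carbonyl oxygen, C6 bears chlorine, and a double bond joins C6 and C7. On the right of each stand carbon monoxide, made up of C1 and O5, and an open-chain imidoylketene that holds the remaining ring atoms. Two bonds break, N4-C1 and C1-C2, and the ring is gone. N4-C7 rises to a double bond, which makes an imine. C2-C6 rises to a double bond, which completes the ketene unit. C6-C7 drops to a single bond, and C1-O5 rises to a triple bond. The one group that is changed is the aryl ring on C7: a 4-methoxyphenyl group in the 4-methoxyphenyl member, a pentafluorophenyl group in the pentafluorophenyl member. On the left-hand side this group sits directly on the ring atom C7, and on the right-hand side on the imine carbon C7, so on each side it stands on an atom whose bonds change.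

Neither the level nor the medium changes: each number is a reaction energy at B3LYP-D3(BJ)/def2-SVP in the gas phase; reactants and products keep the structures optimised at B3LYP-D3(BJ)/def2-SVP, where their harmonic frequencies are computed as well; reaction energies are ranked with their signs, the more negative being the lower, and not ranked at 1.0 kcal/mol or less apart; both reaction energies are defined alike: the difference between the separate, relaxed molecules of the two sides, with the left-hand side subtracted; in the zero-point-corrected energy each molecule's electronic energy is raised by the zero-point energy of its harmonic vibrations. For the reaction energy in electronic energy the calculation returns 47.9 kcal/mol for the 4-methoxyphenyl member and 43.8 kcal/mol for the pentafluorophenyl member: the pentafluorophenyl member is lower in reaction energy by 4.1 kcal/mol. Taken in the zero-point-corrected energy, the reaction energy is 43.0 kcal/mol in the 4-methoxyphenyl member's case and 39.0 kcal/mol in the pentafluorophenyl member's; the pentafluorophenyl member's reaction energy is the lower of the two, by 4.0 kcal/mol. Subtracting the 4-methoxyphenyl member's reaction energy from the pentafluorophenyl member's gives the energy of a formal exchange: the pentafluorophenyl member's reaction forwards, the 4-methoxyphenyl member's backwards. From electronic energy to the zero-point-corrected energy, -4.9 kcal/mol is the shift of the 4-methoxyphenyl member's reaction energy and -4.8 kcal/mol that of the pentafluorophenyl member's; with its sign, the difference is -4.1 kcal/mol before and -4.0 kcal/mol after the change, 0.1 kcal/mol apart. The count for this class covers 202 pairs built from 139 reactions: by size, reaction energies shift by 4.8 kcal/mol in the median and differences change by 0.1 kcal/mol; eight in ten differences change by no more than 0.2 kcal/mol; ranking is possible in electronic energy for 150 pairs: in the zero-point-corrected energy the ranking comes out the same in 149, opposite in none, too close to call in 1; this pair is part of that count. Looking ahead to the next pair of this class, the difference in the zero-point-corrected energy can be put equal to the one in electronic energy, a rule that is off by 0.2 kcal/mol or less eight times out of ten; of the 150 ranked pairs the ranking survives in 149; the 0.1 kcal/mol of a difference compares with 4.8 kcal/mol for a reaction energy on its own: at least double; agreement between the two settings is counted; the accuracy of the harmonic treatment is a separate matter. Held against that rule, this pair's difference changes by 0.1 kcal/mol, within the rule's 0.2 kcal/mol; the ranking is the same both times: the pentafluorophenyl member lies lower in electronic energy and in the zero-point-corrected energy.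

How often such an estimate holds was counted on some computed cases of the class; for further cases it may hold less often.

On the same geometries the more reliable ωB97M-V/def2-TZVP gives electronic reaction energies of +37.2 kcal/mol for the 4-methoxyphenyl member and +33.5 kcal/mol for the pentafluorophenyl member.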